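Put yourself in the seat of somebody who sees only two drawings. The forecaster thought at once of a rearrangement in which everything moves in a single pass around a ring of reacting atoms. Let me show you what it was looking at. The starting ether is `C/[CH:6]=[CH:9]/[CH2:2][O:3]/[CH:4]=[CH:5]\C1CCC1`, and the aldehyde that comes out of it is `C[C@H:6]([CH:9]=[CH2:2])[C@@H:5](C1CCC1)[CH:4]=[O:3]`. Read the labels with me. C6 carries a methyl group, C5 carries a cyclobutyl ring, and O3 links C2 to C4. What must happen? C5-C6 forms and O3-C2 breaks. Around them, C4-O3 rises to a double bond, C2-C9 rises to a double bond, C5-C4 drops to a single bond, and C9-C6 drops to a single bond. At the transition state the reacting atoms form a ring of six atoms, in a chair.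

How did the reasoning go from there? The forecaster reasoned that the oxygen would let bond breaking run ahead of bond making. It expected the carbon-oxygen bond to be stretched beyond a normal single bond at the saddle point, and it expected the new carbon-carbon contact to be still long there. Even so, the forecaster judged that the changes would stay roughly balanced around the ring, so it expected a transition state in the middle of the path. For the barrier, the forecaster thought of the value usual for an ether rearrangement of this kind with no activating group. It reasoned that the alkyl groups at the ends of the forming bond would bring that value down somewhat, and that the chair would help too.

Now to the optimised saddle point, and you should take the two bonds one at a time. Start with the bond that closes the new carbon skeleton: the structure has a C5-C6 distance of 2.44 Å at the transition state, against a C5-C6 distance of 1.56 Å at the product end of the path. On this length, the blind forecast of 2.25 Å for C5-C6 at the transition state is 0.19 Å shorter than the calculated value. And the bond to oxygen? It begins as an O3-C2 distance of 1.42 Å at the reactant end of the path, and the saddle point shows an O3-C2 distance of 2.00 Å at the transition state. The forecast of 1.92 Å for O3-C2 is 0.08 Å shorter than the calculated value and counts as a hit.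

Lengths tell you where the atoms are. How far has the bonding itself changed? A word on definitions before we look: bond orders are Wiberg bond orders in the IAO basis and charges are IAO charges, at B3LYP-D3(BJ)/def2-SVP. In these terms the calculation finds a C5-C6 bond order of 0.28 at the transition state and an O3-C2 bond order of 0.38. Measured against where each bond ends up, C5-C6 has covered 29% of the way to its product bond order, while O3-C2 has covered 60% of the way to its product bond order. The four bonds around the rest of the ring can be read in pairs. One pair shows a C4-O3 bond order of 1.42 and a C2-C9 bond order of 1.43. The other pair shows a C5-C4 bond order of 1.46 and a C9-C6 bond order of 1.49. For the two bonds that form and break, on average the two forming and breaking bonds stand at 45% of their change in bond order. Where on the path does that put the saddle point? The blind forecast that the transition state would be central holds: the transition state is central.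

That leaves the energies, and you need the convention before any of them: the level is ωB97M-V/def2-TZVP//B3LYP-D3(BJ)/def2-SVP in the gas phase and the energies are given in electronic energy, unless something else is named; a barrier is counted from the minimum at the reactant end of the path. Take the two ends of the path to begin with. From ether to aldehyde, the computed minima give a -15.3 kcal/mol reaction energy in electronic energy between the minima at the two ends of the path at ωB97M-V/def2-TZVP//B3LYP-D3(BJ)/def2-SVP in the gas phase. How high is the climb to the chair? The saddle point stands as a 32.2 kcal/mol barrier in electronic energy above the minimum at the reactant end of the path at ωB97M-V/def2-TZVP//B3LYP-D3(BJ)/def2-SVP in the gas phase. As for the height of that climb, the blind forecast of 29.0 kcal/mol for the barrier in electronic energy above the minimum at the reactant end of the path at ωB97M-V/def2-TZVP//B3LYP-D3(BJ)/def2-SVP in the gas phase lies 3.2 kcal/mol under the calculated value.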